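The case under discussion is drawn as `C[C:4](=[CH2:7])[CH-:5][N+:9](C1CCCC1)=[CH2:8]>>C[C:4]1=[CH:5][N:9](C2CCCC2)[CH2:8][CH2:7]1`. On the left, N9 carries a formal positive charge and three substituents: a cyclopentyl group, the methylene end C8, joined by a double bond, and C5, which bears the formal negative charge. C5 is joined in turn to C4, and C4 bears a methyl group and the methylene end C7, again by a double bond. C7 and C8 are the atoms that must meet, and each carries hydrogens alone. The methyl group therefore stands on C4, next to C7, and the cyclopentyl group stands on N9, next to C8. On the right lies a five-membered ring of C4, C5, N9, C8 and C7. The new bond C8-C7 closes it. C5-C4 rises to a double bond, while N9-C8 and C4-C7 each drop to a single bond.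

The step drawn here, read from left to right, is a 1,5-electrocyclisation of a C-vinyl azomethine ylide.

The saddle point of this closure and the minima on both sides were optimised at B3LYP-D3(BJ)/def2-SVP, and each other level in this discussion is a single point on those structures. How high is the barrier to forming C8-C7? How far does that number differ from one level to another?

Unless something else is named, an energy here is an electronic energy at B3LYP-D3(BJ)/def2-SVP in the gas phase and a barrier is counted from the reactant at its lowest located minimum. The closure of the ring has a 10.1 kcal/mol barrier in electronic energy above the reactant at its lowest located minimum at B3LYP-D3(BJ)/def2-SVP in the gas phase. The first single point returns an 11.1 kcal/mol barrier in electronic energy above the reactant at its lowest located minimum at B3LYP-D3(BJ)/def2-TZVP//B3LYP-D3(BJ)/def2-SVP in the gas phase. A second single point yields a 9.6 kcal/mol barrier in electronic energy above the reactant at its lowest located minimum at ωB97M-V/def2-TZVP//B3LYP-D3(BJ)/def2-SVP in the gas phase. The third shows a 10.2 kcal/mol barrier in electronic energy above the reactant at its lowest located minimum at ωB97X-D/6-311+G(d,p)//B3LYP-D3(BJ)/def2-SVP in the gas phase.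

Now the product side. The ring compound `CC1=CN(C2CCCC2)CC1` stands at the other end of the path, and each level has its own number for it. The closure comes with a reaction energy of -38.5 kcal/mol in electronic energy between the reactant and the product, each at its lowest located minimum at B3LYP-D3(BJ)/def2-SVP in the gas phase. The first single point returns a reaction energy of -35.3 kcal/mol in electronic energy between the reactant and the product, each at its lowest located minimum at B3LYP-D3(BJ)/def2-TZVP//B3LYP-D3(BJ)/def2-SVP in the gas phase. The second yields a reaction energy of -44.5 kcal/mol in electronic energy between the reactant and the product, each at its lowest located minimum at ωB97M-V/def2-TZVP//B3LYP-D3(BJ)/def2-SVP in the gas phase. The third shows a reaction energy of -44.3 kcal/mol in electronic energy between the reactant and the product, each at its lowest located minimum at ωB97X-D/6-311+G(d,p)//B3LYP-D3(BJ)/def2-SVP in the gas phase.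

Two of the single points remain to be set against the level on which the structures were optimised. Set against B3LYP-D3(BJ)/def2-SVP, ωB97M-V/def2-TZVP//B3LYP-D3(BJ)/def2-SVP moves the barrier, counted from the reactant at its lowest located minimum, by 0.5 kcal/mol: the two values count as about the same; both barriers are in electronic energy in the gas phase. For the remaining level, set against B3LYP-D3(BJ)/def2-SVP, ωB97X-D/6-311+G(d,p)//B3LYP-D3(BJ)/def2-SVP moves the barrier, counted from the reactant at its lowest located minimum, by 0.1 kcal/mol: the two values count as about the same; both barriers are in electronic energy in the gas phase.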